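Which bonds have to be made and broken in `Cl[C:2]1=[CH:1][CH2:13][CH2:6][CH:8]=[CH:5]1.CN1C(=O)[CH:9]=[CH:7]C1=O>>Cl[c:2]1[cH:1][cH:13][cH:6][cH:8][cH:5]1.CN1C(=O)[CH2:9][CH2:7]C1=O`?

As drawn, from left to right, this step is a transfer of two hydrogens from a dihydroarene to an alkene, drawn as one step.

The bonds to make are H13-C9 and H6-C7, and the bonds to break are H13-C13 and C6-H6. On the left stand `ClC1=CCCC=C1`, a cyclohexadiene with one chlorine, and `CN1C(=O)C=CC1=O`, N-methylmaleimide. On the right stand `Clc1ccccc1`, chlorobenzene, and `CN1C(=O)CCC1=O`, N-methylsuccinimide.

H13 and H6 sit on C13 and C6, the two adjacent methylene carbons of the diene ring. C9 and C7 are the alkene carbons of the five-membered imide ring, and a carbonyl group sits on each of them. The chlorine sits on C2, an alkene carbon of the diene, and C1 lies between C2 and C13.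

C9-C7 drops to a single bond in N-methylsuccinimide, where C9 and C7 are methylene carbons. C13-C6, C13-C1, C6-C8 and C5-C2, drawn single in the diene, gain double-bond character in the benzene ring of chlorobenzene. C2-C1 and C8-C5 are drawn double in the diene and stand in that same benzene ring on the right.

Throughout this class two molecules become two others; a single level serves throughout, B3LYP-D3(BJ)/def2-SVP in the gas phase, for geometries and harmonic frequencies too; the two reaction energies told here are taken between the separate, relaxed molecules of the two sides, as the product side's energy less the reactant side's; 298.15 K, every species an ideal gas at 1 atm. A correction of +1.3 kcal/mol leads from this step's reaction energy of -42.3 kcal/mol in electronic energy to -41.0 kcal/mol in free energy. By itself the entropy term is +0.4 kcal/mol: no molecule is gained or lost, so little free motion is traded for vibration or back; beside the entropy term stands +0.9 kcal/mol of zero-point energy and thermal enthalpy. Taking every class together, over 2,071 computed steps in which two molecules become two others, none larger than 23 non-hydrogen atoms, around a median of +1.9 kcal/mol, four in five of the corrections lie from +0.1 kcal/mol to +3.7 kcal/mol; so a step of no known class is estimated by its electronic reaction energy plus 1.9 kcal/mol, with 1.8 kcal/mol as the margin. A step run backwards has the opposite correction, though, so that estimate holds only for steps like those counted. In this one class 42 steps are counted: median correction +1.2 kcal/mol, four fifths of them between +0.2 kcal/mol and +1.7 kcal/mol; this step's own correction lies inside that range. With the class known, add 1.2 kcal/mol to a further step's electronic reaction energy to get the one in free energy, with a margin of 1.0 kcal/mol, as far as that range reaches from the median; neither margin says how accurate a reaction energy is at this level: each measures the spread of the correction. For this step the coarser estimate is -40.4 kcal/mol, the computed value -41.0 kcal/mol: 0.6 kcal/mol away, inside the coarser rule's margin of 1.8 kcal/mol. The class's rule yields -42.3 kcal/mol plus 1.2 kcal/mol, that is -41.1 kcal/mol, and leaves 0.1 kcal/mol to the computed -41.0 kcal/mol: inside the class's margin of 1.0 kcal/mol; the nearer estimate is the class's.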